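On the board we have `CC(=O)[N-:9]/[N+:1](C)=[N:8]/C.c1cc([C:4]#[CH:2])co1>>CC(=O)[N:9]1[N:1](C)[N:8](C)[C:4](c2ccoc2)=[CH:2]1`. N9 carries the acetyl group and a formal negative charge, N1 carries a methyl group and a formal positive charge, and N8 carries the other methyl group. On the alkyne side, C4 bears the furan ring, and C2 is the terminal carbon with its hydrogen.

The step drawn here, read from left to right, is a 1,3-dipolar cycloaddition of an azimine to an alkyne.

Two bonds form, N8-C4 and N9-C2. The product is drawn as a five-membered ring of N9, N1, N8, C4 and C2, with the two carbons doubly bonded, the N1-N8 double bond now single and the formal charges gone. How high is the saddle point between these two ends? And when somebody quotes "the barrier" of this one saddle point, which number do they mean, and how do the candidates compare?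

Let us fix our convention: barriers are counted from the separated molecules; unless something else is named they are given in electronic energy, in the gas phase, at ωB97M-V/def2-TZVP//B3LYP-D3(BJ)/def2-SVP. For the saddle point, the bare electronic energy gives a 12.4 kcal/mol barrier in electronic energy above the separated molecules at ωB97M-V/def2-TZVP//B3LYP-D3(BJ)/def2-SVP in the gas phase. With the zero-point term included, we write down a 13.3 kcal/mol barrier in electronic energy with zero-point energy above the separated molecules at ωB97M-V/def2-TZVP//B3LYP-D3(BJ)/def2-SVP in the gas phase. The enthalpy line on our board carries a 12.9 kcal/mol barrier in enthalpy above the separated molecules at ωB97M-V/def2-TZVP//B3LYP-D3(BJ)/def2-SVP in the gas phase.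

Turning to free energy, the calculation has a 26.3 kcal/mol barrier in free energy (harmonic, 1 atm) above the separated molecules at ωB97M-V/def2-TZVP//B3LYP-D3(BJ)/def2-SVP in the gas phase. Changing the treatment of the low modes brings us to a 27.0 kcal/mol barrier in free energy (low modes after Grimme, 1 atm) above the separated molecules at ωB97M-V/def2-TZVP//B3LYP-D3(BJ)/def2-SVP in the gas phase.

For dissolved species, the standard state is the fixed reference concentration of every species at which a free energy is quoted, in place of a reference gas pressure. On that reference we write a 24.4 kcal/mol barrier in free energy (harmonic, 1 M) above the separated molecules at ωB97M-V/def2-TZVP//B3LYP-D3(BJ)/def2-SVP in the gas phase. The low-mode treatment on the same reference gives a 25.2 kcal/mol barrier in free energy (low modes after Grimme, 1 M) above the separated molecules at ωB97M-V/def2-TZVP//B3LYP-D3(BJ)/def2-SVP in the gas phase.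

Now we keep the geometries and change only the level of theory. On the geometries optimised at B3LYP-D3(BJ)/def2-SVP, the saddle point's and those of the minima on both sides, the barrier in electronic energy above the separated molecules in the gas phase comes to 6.6 kcal/mol at B3LYP-D3(BJ)/def2-SVP, 13.9 kcal/mol at M06-2X/def2-TZVP, 10.1 kcal/mol at PBE0-D3(BJ)/def2-TZVP, 14.3 kcal/mol at ωB97X-D/def2-TZVP and 12.4 kcal/mol at ωB97M-V/def2-TZVP.

Each of the other levels can also be set against the level that produced the geometries. In electronic energy in the gas phase, the change from B3LYP-D3(BJ)/def2-SVP to M06-2X/def2-TZVP//B3LYP-D3(BJ)/def2-SVP raises the barrier, counted from the separated molecules, by 7.3 kcal/mol. Next on the board, in electronic energy in the gas phase, the change from B3LYP-D3(BJ)/def2-SVP to PBE0-D3(BJ)/def2-TZVP//B3LYP-D3(BJ)/def2-SVP raises the barrier, counted from the separated molecules, by 3.4 kcal/mol. Finally, in electronic energy in the gas phase, the change from B3LYP-D3(BJ)/def2-SVP to ωB97X-D/def2-TZVP//B3LYP-D3(BJ)/def2-SVP raises the barrier, counted from the separated molecules, by 7.6 kcal/mol.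

Where does the step lead?

The step shows a reaction energy of -53.5 kcal/mol in electronic energy between the minima at the two ends of the path at B3LYP-D3(BJ)/def2-SVP in the gas phase.

It also shows a reaction energy of -54.7 kcal/mol in electronic energy between the minima at the two ends of the path at ωB97M-V/def2-TZVP//B3LYP-D3(BJ)/def2-SVP in the gas phase.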